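Which bonds have to change here, and what has to be known about each? They run between `FC(F)(F)/[CH:4]=[CH:6]/[CH:1]=[CH2:5]`, whose chain reads C4, C6, C1, C5, and `c1cc(C[CH:8]=[O:9])ccn1`, whose carbonyl joins C8 to O9. C4 carries the trifluoromethyl group, C5 is the methylene end, and C8 carries the methylene that links it to the pyridine ring. Whichever way the two molecules meet, C8-O9 drops to a single bond. C4-C6 and C1-C5 drop to single bonds as well, and C6-C1 rises to a double bond.

The fork lies in the new bonds. Each end of the chain needs a partner, and C8 and O9 are the two on offer. One pairing forms C4-C8 and C5-O9, as drawn in `FC(F)(F)/[CH:4]=[CH:6]/[CH:1]=[CH2:5].c1cc(C[CH:8]=[O:9])ccn1>>FC(F)(F)[C@H:4]1[CH:6]=[CH:1][CH2:5][O:9][C@@H:8]1Cc1ccncc1`. The other forms C5-C8 and C4-O9, as drawn in `FC(F)(F)/[CH:4]=[CH:6]/[CH:1]=[CH2:5].c1cc(C[CH:8]=[O:9])ccn1>>FC(F)(F)[C@@H:4]1[CH:6]=[CH:1][CH2:5][C@H:8](Cc2ccncc2)[O:9]1`. The first pairing goes by the name ortho, the second by the name meta. Both close a six-membered ring of C4, C6, C1, C5, O9 and C8, and each comes in an exo and an endo form, four paths in all. The exo ortho path leads to `FC(F)(F)[C@H]1C=CCO[C@@H]1Cc1ccncc1`, the endo ortho path to `FC(F)(F)[C@@H]1C=CCO[C@@H]1Cc1ccncc1`, the endo meta path to `FC(F)(F)[C@@H]1C=CC[C@H](Cc2ccncc2)O1` and the exo meta path to `FC(F)(F)[C@H]1C=CC[C@H](Cc2ccncc2)O1`. At each transition state the reacting atoms form a ring of six atoms.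

Nothing about the four can be taken on trust, so the questions come one at a time. How much of each new bond exists at the transition state of the exo ortho path? A yardstick is needed here: charges are IAO charges and bond orders are Wiberg bond orders in the IAO basis, at B3LYP-D3(BJ)/def2-SVP. In the computed structure, C4-C8 stands at 43% of its change in bond order at the transition state of the exo ortho path, and C5-O9 stands at 40% of its change in bond order. What height does that structure have? A barrier needs a convention too: here the level is ωB97M-V/def2-TZVP//B3LYP-D3(BJ)/def2-SVP in the gas phase, energies are told in electronic energy and a barrier is measured from the separated molecules, save where something else is named. This path has a barrier of 23.9 kcal/mol in electronic energy above the separated molecules at ωB97M-V/def2-TZVP//B3LYP-D3(BJ)/def2-SVP in the gas phase on the exo ortho path.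

What of the other pairing, in its endo form? The calculation has it that C5-C8 stands at 50% of its change in bond order at the transition state of the endo meta path, and C4-O9 stands at 35% of its change in bond order. This path has a barrier of 24.8 kcal/mol in electronic energy above the separated molecules at ωB97M-V/def2-TZVP//B3LYP-D3(BJ)/def2-SVP in the gas phase on the endo meta path.

Does the ortho pairing look the same in its endo form? Here C4-C8 stands at 47% of its change in bond order at the transition state of the endo ortho path, and C5-O9 stands at 39% of its change in bond order. This path has a barrier of 22.3 kcal/mol in electronic energy above the separated molecules at ωB97M-V/def2-TZVP//B3LYP-D3(BJ)/def2-SVP in the gas phase on the endo ortho path.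

That leaves the meta pairing in its exo form. Its optimised structure has it that C5-C8 stands at 47% of its change in bond order at the transition state of the exo meta path, and C4-O9 stands at 37% of its change in bond order. This path has a barrier of 25.5 kcal/mol in electronic energy above the separated molecules at ωB97M-V/def2-TZVP//B3LYP-D3(BJ)/def2-SVP in the gas phase on the exo meta path.

The two ortho paths share their bonds and differ by the names exo and endo. What separates them? The endo ortho path is favoured over the exo ortho path, of the paths computed. In numbers, going from the exo ortho path to the endo ortho path lowers the barrier in electronic energy above the separated molecules at ωB97M-V/def2-TZVP//B3LYP-D3(BJ)/def2-SVP in the gas phase by 1.6 kcal/mol, from 23.9 kcal/mol to 22.3 kcal/mol. And across all four? The lowest barrier in electronic energy above the separated molecules at ωB97M-V/def2-TZVP//B3LYP-D3(BJ)/def2-SVP in the gas phase in the series is 22.3 kcal/mol, on the endo ortho path. The spread comes to a range of 3.2 kcal/mol between the lowest and the highest value of the barrier in electronic energy above the separated molecules at ωB97M-V/def2-TZVP//B3LYP-D3(BJ)/def2-SVP in the gas phase in the series.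

Do the two endo paths stand apart? Going from the endo meta path to the endo ortho path lowers the barrier in electronic energy above the separated molecules at ωB97M-V/def2-TZVP//B3LYP-D3(BJ)/def2-SVP in the gas phase by 2.5 kcal/mol, from 24.8 kcal/mol to 22.3 kcal/mol. Do the endo meta and exo ortho paths? The barrier in electronic energy above the separated molecules at ωB97M-V/def2-TZVP//B3LYP-D3(BJ)/def2-SVP in the gas phase on the endo meta path, 24.8 kcal/mol, and that on the exo ortho path, 23.9 kcal/mol, are about the same. And the two exo paths? The barrier in electronic energy above the separated molecules at ωB97M-V/def2-TZVP//B3LYP-D3(BJ)/def2-SVP in the gas phase on the exo ortho path, 23.9 kcal/mol, is lower than that on the exo meta path, 25.5 kcal/mol.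

Does the place of the transition state on the path tell the four apart? The transition state is central in all four paths. What charges do the reacting carbons carry? The endo ortho structure has C4 with a charge of -0.22 e at the transition state of the endo ortho path, beside C5 with a charge of -0.11 e and C8 with a charge of 0.18 e. The endo meta structure has C4 with a charge of -0.05 e at the transition state of the endo meta path, beside C5 with a charge of -0.28 e and C8 with a charge of 0.17 e.

And the products, once relaxed? In rising order of the reaction energy in electronic energy between the separate, relaxed molecules of the two sides at ωB97M-V/def2-TZVP//B3LYP-D3(BJ)/def2-SVP in the gas phase: the exo ortho path, -29.7 kcal/mol, and the endo meta path, -29.6 kcal/mol, and the exo meta path, -29.5 kcal/mol, about the same; the endo ortho path, -28.3 kcal/mol.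

The method that produced the geometries gives a second reading of the ortho pair. That reading has a barrier of 16.6 kcal/mol in electronic energy above the separated molecules at B3LYP-D3(BJ)/def2-SVP in the gas phase on the exo ortho path. Beside it stands a barrier of 15.0 kcal/mol in electronic energy above the separated molecules at B3LYP-D3(BJ)/def2-SVP in the gas phase on the endo ortho path.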